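In `C[C:4](=[CH2:2])[C:8](F)=[CH2:7].Fc1ccc(C[CH:9]=[O:6])cc1>>C[C:4]1=[C:8](F)[CH2:7][C@H:9](Cc2ccc(F)cc2)[O:6][CH2:2]1`, the left side holds two molecules. One has two double bonds in a chain of four carbons: a methyl group sits on C4, a fluorine atom sits on the neighbouring C8, and the chain ends C2 and C7 are methylene carbons. The other is an aldehyde: C9 carries O6 through a double bond, one hydrogen and a methylene group, and that methylene group leads to a benzene ring with a fluorine atom para to it.

What changes between the two sides? C7-C9 and C2-O6 form, so two bonds form and a six-membered ring closes through C4, C8, C7, C9, O6 and C2. C8-C4 rises to a double bond, while C7-C8, C4-C2 and C9-O6 each drop to a single bond.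

The step drawn here, read from left to right, is a hetero-Diels-Alder reaction of a diene with a heterodienophile.

Where does the calculation stand on this step? At the saddle point the reacting atoms form a ring of six atoms, and its shape is exo. That saddle point and the minima on both sides were optimised at B3LYP-D3(BJ)/def2-SVP; each other level here is a single point on those geometries. With the geometries held, what does a change of level do to the barrier? How high is the barrier at each level? And what becomes of the reaction energy?

The setting, unless another is named: electronic energy, B3LYP-D3(BJ)/def2-SVP, the gas phase, with a barrier measured from the separated molecules.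

Two other levels remain to be taken, one functional after the other, and the shifts come before the barriers. In electronic energy in the gas phase, the change from B3LYP-D3(BJ)/def2-SVP to B3LYP/6-31G(d)//B3LYP-D3(BJ)/def2-SVP raises the barrier, counted from the separated molecules, by 8.1 kcal/mol. Turning to the second single point, in electronic energy in the gas phase, the change from B3LYP-D3(BJ)/def2-SVP to PBE0-D3(BJ)/def2-TZVP//B3LYP-D3(BJ)/def2-SVP raises the barrier, counted from the separated molecules, by 1.6 kcal/mol.

How high is the barrier itself, level by level? The barrier in electronic energy above the separated molecules in the gas phase, always with the saddle point and the minima on both sides as optimised at B3LYP-D3(BJ)/def2-SVP, comes to 17.3 kcal/mol at B3LYP-D3(BJ)/def2-SVP, 25.4 kcal/mol at B3LYP/6-31G(d) and 18.9 kcal/mol at PBE0-D3(BJ)/def2-TZVP.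

Now the reaction energy, with the levels in the same order. The geometry's own level gives a reaction energy that comes to -29.6 kcal/mol in electronic energy between the separate, relaxed molecules of the two sides at B3LYP-D3(BJ)/def2-SVP in the gas phase. Next in that order stands a reaction energy that comes to -22.4 kcal/mol in electronic energy between the separate, relaxed molecules of the two sides at B3LYP/6-31G(d)//B3LYP-D3(BJ)/def2-SVP in the gas phase. The remaining single point gives a reaction energy that comes to -32.1 kcal/mol in electronic energy between the separate, relaxed molecules of the two sides at PBE0-D3(BJ)/def2-TZVP//B3LYP-D3(BJ)/def2-SVP in the gas phase.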